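Exam question: trace the step `Cc1cc([Si](C)(C)C)c[n:4][c:7]1[N:9]=[N+:5]=[N-:2]>>Cc1cc([Si](C)(C)C)c[n:4]2[c:7]1[n:9][n:5][n:2]2` along its path, and state how high its barrier is and where its transition state lies.

N4-N2 is the one bond that has to be made, and the drawing marks none as broken. N4 is the nitrogen of the six-membered ring, which otherwise holds five carbons. N2 is the terminal nitrogen of the azide group and carries the negative formal charge. The azide group hangs on C7 through N9, with N5 as its central, positively charged atom. C7 is bonded to N4 as well as to N9, so the new bond closes a ring. The product holds a new five-membered ring. Its members are N4, C7, N9, N5 and N2. The other ring neighbour of C7 carries the methyl group, and the trimethylsilyl group stands on a ring carbon separated from N4 by one further ring carbon. Both groups stand unchanged on either side of the arrow.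

The step drawn here, read from left to right, is an azide-tetrazole ring closure.

C7-N9 and N5-N2 lie inside the new ring as well. For the energies, the level is B3LYP-D3(BJ)/def2-SVP in the gas phase, the energies are given in electronic energy and a barrier is counted from the minimum at the reactant end of the path, unless something else is named. For the bonds, the bond orders are of Wiberg's kind, in the IAO basis. The path has a single stage.

The atoms to look at along the path are N4 and N2. 3% into the stretch of the path in which the bonds change, the electronic energy at B3LYP-D3(BJ)/def2-SVP in the gas phase stands at 13.7 kcal/mol above the minimum at the reactant end of the path; N4-N2 is 2.45 Å long (bond order 0.10).

Where does the transition state lie? 45% of the stretch of the path in which the bonds change lies before the transition state.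

How high does the path climb there? The calculation puts the saddle point at a 19.0 kcal/mol barrier at B3LYP-D3(BJ)/def2-SVP in the gas phase, in electronic energy, above the minimum at the reactant end of the path. Beside it stands an 18.9 kcal/mol barrier at ωB97M-V/def2-TZVP//B3LYP-D3(BJ)/def2-SVP in the gas phase, in electronic energy, above the minimum at the reactant end of the path.

How far has N4-N2 come at the transition state? At the transition state the forming bond stands at 35% of its change in bond order; under 40% counts as early and over 60% as late, so it is early; the per cent of the stretch measures something else, the place on the way.

Where on the path does N4-N2 reach the middle of its change? N4-N2 has made half of its change by 60% of the stretch of the path in which the bonds change.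

N4-N2 is again the bond to read at the next point. 76% into the stretch of the path in which the bonds change, the electronic energy at B3LYP-D3(BJ)/def2-SVP in the gas phase stands at 13.7 kcal/mol above the minimum at the reactant end of the path; N4-N2 is 1.67 Å long (bond order 0.82). At 76% of that stretch the path is not yet at its end: the energy there lies 14.7 kcal/mol above the minimum at the product end of the path. The calculation gives a -1.0 kcal/mol reaction energy at B3LYP-D3(BJ)/def2-SVP in the gas phase, in electronic energy, between the minima at the two ends of the path.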